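At the reactant end of the path, before any bond has started to change, two separate molecules stand on the left of the reaction `C=CC[N+:1](=[CH2:3])[O-:2].C[C:4](C=O)=[CH2:9]>>C=CC[N:1]1[CH2:3][C@:4](C)(C=O)[CH2:9][O:2]1`. The step drawn here, read from left to right, is a 1,3-dipolar cycloaddition of a nitrone to an alkene. The nitrone is `C=CC[N+:1](=[CH2:3])[O-:2]`. Its N1 carries a formal positive charge and has three neighbours: O2, which carries the formal negative charge; C3, bound to N1 by a double bond; and the methylene carbon of an allyl group. C3 is a bare methylene end, bearing two hydrogens and no other group. The alkene is methacrolein, `C[C:4](C=O)=[CH2:9]`. Its double bond joins C4 to C9. C4 bears a methyl group and a formyl group, and C9 is a methylene end with two hydrogens, so the two alkene carbons differ: every substituent sits on C4. The formyl carbon is bonded directly to C4, which places the carbon-oxygen double bond of that group one single bond away from the alkene. The allyl group has a carbon-carbon double bond of its own, separated from N1 by one methylene group. Both of these outlying double bonds are drawn unchanged in the product.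

The product is `C=CC[N:1]1[CH2:3][C@:4](C)(C=O)[CH2:9][O:2]1`. Reading the two sides against each other, two bonds form. C3-C4 is a new bond from the methylene end of the nitrone to the substituted alkene carbon, and O2-C9 is a new bond from the oxygen to the methylene end of the alkene. C3-N1 drops to a single bond, and C4-C9 drops to a single bond. The product is neutral as drawn, with the formal charges on N1 and O2 gone. It is an isoxazolidine, a five-membered ring whose atoms run N1, C3, C4, C9, O2, with N1 and O2 as neighbours. C3 and C9 are both methylene groups of this ring, and N1 keeps its allyl group. C4 now has four carbon neighbours, namely C3, C9, the methyl carbon and the formyl carbon, and it is drawn as a stereocentre with one defined configuration. At the saddle point between the two ends of the path, the reacting atoms N1, C3, C4, C9 and O2 form a ring of five atoms, and the transition state is classed as endo, with the formyl group turned s-cis to the reacting C4-C9 double bond.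

At B3LYP-D3(BJ)/def2-SVP in the gas phase: electronic energies, counted from the complex of the two partners; a bond's progress is the share made of its change in Wiberg bond order between the path's two ends. 9.7 kcal/mol up to the saddle point, -18.2 kcal/mol from end to end of the path. The saddle point has C3-C4 at 2.33 Å (bond order 0.29) and O2-C9 at 1.86 Å (bond order 0.52). At the saddle point the two forming bonds have come 41% of their way on the mean; its class, 415 steps computed alike, has a median of 39%, with eight of ten from 30% to 42%: this step lies at the upper edge of that span, within a point of its end. Of these steps the half with a reaction energy of -20.9 kcal/mol or under has its saddle points at a median of 37%, the other half at 41%: in this class the bonds have come less far at the saddle points of the more downhill steps; this step is of the less downhill half. Three classes, computed alike and ordered by their median reaction energies, each with that median and, behind it, the median of how far the bonds have come at its saddle points: 196 steps of the kind a retro-Diels-Alder loss of dinitrogen from the bicyclic adduct of an azine and an alkene: -35.2 kcal/mol, 39%; this step's own class, 415 steps: -20.9 kcal/mol, 39%; 58 steps of the kind a 1,5-electrocyclisation of a vinyldiazo compound to a 3H-pyrazole: -2.4 kcal/mol, 41%. Within 9 points of the median of this step's class: there lie eight of ten or more of its steps, and so much a next step of the class has to allow for; less far the more downhill that next step is. At the more reliable ωB97M-V/def2-TZVP the median reaction energy for the 1,5-electrocyclisation of a vinyldiazo compound to a 3H-pyrazole would be about -9 kcal/mol in place of -2.4 kcal/mol.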